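The question is how the four computed paths from `[CH2:3]=[CH:4][C:2](=[CH2:1])OC` and `CO/[CH:8]=[CH:6]/[N+](=O)[O-]` differ at their transition states, and what goes with the barrier among them.

The ring of six atoms in which the bonds change is made of C1, C2, C4 and C3 of the diene `CO[C:2]([CH:4]=[CH2:3])=[CH2:1]` and of C6 and C8 of the dienophile `CO/[CH:8]=[CH:6]/[N+](=O)[O-]`. C2 carries a methoxy group, C8 carries a methoxy group, and C6 carries the nitro group. The diene joins the dienophile through C1 and C3, and each of these two atoms can bond to C6 or to C8. That gives the fork. On the meta paths, C3-C8 and C1-C6 form, as drawn in `CO[C:2]([CH:4]=[CH2:3])=[CH2:1].CO/[CH:8]=[CH:6]/[N+](=O)[O-]>>CO[C:2]1=[CH:4][CH2:3][C@@H:8](OC)[C@H:6]([N+](=O)[O-])[CH2:1]1`, and the product is `CO[C:2]1=[CH:4][CH2:3][C@@H:8](OC)[C@H:6]([N+](=O)[O-])[CH2:1]1`. On the para paths, C3-C6 and C1-C8 form, as drawn in `CO[C:2]([CH:4]=[CH2:3])=[CH2:1].CO/[CH:8]=[CH:6]/[N+](=O)[O-]>>CO[C:2]1=[CH:4][CH2:3][C@@H:6]([N+](=O)[O-])[C@H:8](OC)[CH2:1]1`, and the product is `CO[C:2]1=[CH:4][CH2:3][C@@H:6]([N+](=O)[O-])[C@H:8](OC)[CH2:1]1`. Each of these two orientations comes in an endo and an exo form, which gives four names: endo meta, endo para, exo para and exo meta. The drawn structures show the same changes inside the ring on all four. C2-C1 and C3-C4 drop to single bonds, C4-C2 rises to a double bond, and C8-C6 drops to a single bond.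

For the rest of this answer, by bond order is meant the Wiberg bond order in the IAO basis, by charge the IAO charge, at B3LYP-D3(BJ)/def2-SVP. Three things are open. How far has each new bond come at each transition state? How high is each barrier? What differs on the reacting atoms from one path to the next?

Take the new bonds path by path, beginning with the endo meta path. C3-C8 has covered 36% of the way to its product bond order at the transition state of the endo meta path, and C1-C6 has covered 32% of the way to its product bond order. The endo para path makes the other pair of bonds. C3-C6 has covered 20% of the way to its product bond order at the transition state of the endo para path, and C1-C8 has covered 48% of the way to its product bond order. The exo para path forms that same pair. C3-C6 has covered 19% of the way to its product bond order at the transition state of the exo para path, and C1-C8 has covered 56% of the way to its product bond order. The exo meta path returns to the meta pair. C3-C8 has covered 46% of the way to its product bond order at the transition state of the exo meta path, and C1-C6 has covered 35% of the way to its product bond order.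

Now the heights of the four paths, for which unless something else is named, barriers are counted from the separated molecules and given in electronic energy, in the gas phase, at ωB97M-V/def2-TZVP//B3LYP-D3(BJ)/def2-SVP. In the calculation, in rising order of the barrier in electronic energy above the separated molecules at ωB97M-V/def2-TZVP//B3LYP-D3(BJ)/def2-SVP in the gas phase: the endo para path, 18.9 kcal/mol; the exo para path, 20.8 kcal/mol; the endo meta path, 23.9 kcal/mol, and the exo meta path, 24.6 kcal/mol, about the same. The four paths span a range of 5.7 kcal/mol between the lowest and the highest value of the barrier in electronic energy above the separated molecules at ωB97M-V/def2-TZVP//B3LYP-D3(BJ)/def2-SVP in the gas phase in the series.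

The pairs can now be read one at a time. Between the two para paths, the barrier in electronic energy above the separated molecules at ωB97M-V/def2-TZVP//B3LYP-D3(BJ)/def2-SVP in the gas phase of the endo para path lies 1.9 kcal/mol below that of the exo para path, and on that comparison the endo para path is favoured over the exo para path, of the paths computed. Between the two endo paths, the barrier in electronic energy above the separated molecules at ωB97M-V/def2-TZVP//B3LYP-D3(BJ)/def2-SVP in the gas phase of the endo meta path lies 5.0 kcal/mol above that of the endo para path. For the pair that differs in both orientation and shape, the barrier in electronic energy above the separated molecules at ωB97M-V/def2-TZVP//B3LYP-D3(BJ)/def2-SVP in the gas phase of the endo para path lies 5.7 kcal/mol below that of the exo meta path.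

Do the products differ as well? As computed, in rising order of the reaction energy in electronic energy between the separate, relaxed molecules of the two sides at ωB97M-V/def2-TZVP//B3LYP-D3(BJ)/def2-SVP in the gas phase: the endo para path, -45.9 kcal/mol, and the exo para path, -45.9 kcal/mol, and the endo meta path, -45.5 kcal/mol, and the exo meta path, -45.5 kcal/mol, about the same.

What sets the transition states apart? Consider their position on the path. The transition state of the endo para path is early, and the transition state of the exo para path is early. The transition state of the endo meta path is early, and the transition state of the exo meta path is central.

Which new bond has come further within each path? At the transition state of the endo para path, C1-C8 is further along than C3-C6, and C1-C8 is further along than C3-C6 at the transition state of the exo para path. In the meta series, at the transition state of the endo meta path, C3-C8 and C1-C6 are about equally far along.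

The charges on the ring atoms come next, beginning with the dienophile. The endo para path carries -0.17 e on C6 at the transition state of the endo para path beside 0.11 e on C8. The exo para path carries -0.21 e on C6 at the transition state of the exo para path beside 0.11 e on C8. The endo meta path carries 0.07 e on C8 at the transition state of the endo meta path beside -0.12 e on C6. The exo meta path carries 0.08 e on C8 at the transition state of the exo meta path beside -0.16 e on C6.

On the diene side, in rising order of the charge on C1 at the transition state: the endo para path, -0.33 e, and the exo para path, -0.32 e, and the exo meta path, -0.31 e, about the same; the endo meta path, -0.28 e. The other diene end shows -0.23 e on C3 at the transition state of the endo para path and -0.23 e on C3 at the transition state of the exo para path. The meta paths show -0.28 e on C3 at the transition state of the endo meta path and -0.26 e on C3 at the transition state of the exo meta path.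

Does the charge on C3 at the transition state go along with the barrier here?

Among the four paths, in every pair that differs in both, the lower barrier in electronic energy above the separated molecules at ωB97M-V/def2-TZVP//B3LYP-D3(BJ)/def2-SVP in the gas phase goes with the less negative charge on C3 at the transition state; in one further pair the barrier differs though that charge does not.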